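`Nc1n[cH:3][c:7](-[c:9]2[n:2]nn[n:8]2-[c:1]2ccc(-c3ccccc3)cc2)[c:5]([CH3:4])n1`

You asked what it costs to swing one ring of this molecule past its neighbour. Start at the far end, at the outer benzene ring, which sits para on a second benzene ring. That second ring reaches through its carbon C1 to N8 of a five-membered ring holding four nitrogens and the carbon C9. From C9 a single bond runs to C7 of a six-membered ring with two ring nitrogens and an amino group on the carbon between them. That bond, C9-C7, is the moving part. The step is a rotation about the bond between two aromatic rings, by way of the flat form.

A forecaster, working blind from the drawing, reasoned that each ring has one demanding neighbour, the methyl group on the pyrimidine and the biphenyl group on the tetrazole. It judged this flat form the milder of the two planar arrangements, with the methyl resting against N2, where the splayed substituents of the five-membered ring leave room and a methyl hydrogen may even feel weak attraction. It took the main cost to be H3 pressing on C1, with the aryl ring turned well out of the tetrazole plane and free to tilt further, plus repulsion between the two ring systems. It counted part of that cost as repaid by conjugation between the electron-rich aminopyrimidine and the electron-poor tetrazole, regained at planarity. It therefore pictured a start clearly twisted, though short of perpendicular, and more twisted than an unhindered pair. It settled on a moderate barrier, eased by in-plane bending of the bonds.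

Now the calculation. Energies are electronic, for the gas phase, and a barrier counts from the starting minimum; a free energy is named as such. Behind the numbers is a neural network potential, OrbMol v2, built to match ωB97M-V/def2-TZVPD; only one starting conformer was followed. Here is your answer: the calculation gives a barrier of 3.2 kcal/mol in electronic energy, and with thermal terms added it gives a free energy barrier of 4.5 kcal/mol at 298 K, low modes after Grimme. The guess for the barrier, 5.8 kcal/mol, lay 2.6 kcal/mol too high. 0.1 kcal/mol in electronic energy parts the two ends, which count as level. The free energy of the step comes to 0.3 kcal/mol.

Keep the drawing beside you and trace the atoms as the motion runs. Next to the axis, N2 is bare, N8 bears an aryl ring, C3 bears a hydrogen and C5 bears a methyl group. At the top N8 faces C3 and N2 faces C5. The angle between the two ring planes moves from about 45° through 0° at the top to about 45°. For the twist at the start the guess was 55°, about 10° too wide. At the top the torsion angle N8-C9-C7-C5 comes to 180°. At the outset C9-C7 is 1.46 Å, at the top 1.47 Å, at the finish 1.46 Å. The angle N2-C9-C7 is 127° at the outset, 125° at the top and 127° at the finish. C1···H3 at 2.35 Å is the closest contact on its side at the top. N2···H4 at 2.55 Å is the closest contact on its side at the top. One last motion belongs to this passage. N8-C1 turns as well on the way. Only this passage was computed, not the one that brings N8 past C5.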